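`COC[C:5]1(COC)[N:9]=[N:7][CH2:1][S:8]1`

The bonds to break are C1-N7 and N9-C5, and the step as drawn is `COC[C:5]1(COC)[N:9]=[N:7][CH2:1][S:8]1>>COC[C-:5](COC)[S+:8]=[CH2:1].[N:9]#[N:7]`.

As drawn, from left to right, this step is a loss of dinitrogen from a 2,5-dihydro-1,3,4-thiadiazole to a reactive thiocarbonyl ylide, which goes on to a thiirane in the Barton-Kellogg olefination.

Left side: one molecule, a five-membered ring with one sulfur and two nitrogens in it. The ring runs C5, N9, N7, C1, S8 and back to C5, with a double bond between N7 and N9 and single bonds everywhere else. C5 carries two methoxymethyl groups; C1 carries two hydrogens. No formal charge is drawn on any atom of this molecule.

Right side: two molecules. One is dinitrogen, made of N7 and N9. The other is an open chain with S8 in the middle, the methylene end C1 on one side of it and C5 on the other. With the two bonds named above gone, the ring is open, and no new bond joins atoms that were apart on the left side. C1-S8 rises to a double bond. N7-N9 rises to a triple bond, and each nitrogen is now bonded to the other alone. The drawing puts a formal positive charge on S8 and a formal negative charge on C5, on neighbouring atoms. Net charge is zero on both sides.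

For both reaction energies the reactant side's energy is taken off the product side's: a difference between the separate, relaxed molecules of the two sides; in this class one molecule becomes two; everything here is at B3LYP-D3(BJ)/def2-SVP in the gas phase, the geometries and harmonic frequencies too; 298.15 K, every species an ideal gas at 1 atm. For this step the calculation gives a reaction energy of 9.9 kcal/mol in electronic energy and of -5.2 kcal/mol in free energy: its correction is -15.1 kcal/mol. The entropy term alone comes to -12.1 kcal/mol: two molecules move and turn freely where one did, and what was vibration is now free motion; the rest of the correction, -3.0 kcal/mol, is zero-point energy and thermal enthalpy. For the 8,144 computed steps of whatever class in which one molecule becomes two, the largest with 24 non-hydrogen atoms, the correction has a median of -15.1 kcal/mol, and four in five lie between -17.1 kcal/mol and -13.3 kcal/mol; for a step whose class is not counted, that gives: electronic reaction energy less 15.1 kcal/mol, margin 2.0 kcal/mol. The margin is too narrow for some kinds of splitting, though, which take off about 18 kcal/mol. In this one class 31 steps are counted: median correction -15.2 kcal/mol, four fifths of them between -16.4 kcal/mol and -14.6 kcal/mol; the step told here stands inside that range. On a further step of the class the estimate of the reaction energy in free energy is its electronic reaction energy less 15.2 kcal/mol, give or take 1.2 kcal/mol, that range's farthest reach from its median; a margin here is on the correction alone, not on the reaction energy's own accuracy. On this step the rule by the count of molecules gives -5.2 kcal/mol, which is the computed value to the tenth. The class's rule on this step: 9.9 kcal/mol less 15.2 kcal/mol gives -5.3 kcal/mol, 0.1 kcal/mol from the computed -5.2 kcal/mol, inside the class's margin of 1.2 kcal/mol; here the coarser rule comes nearer. This step's electronic reaction energy is better taken from ωB97M-V/def2-TZVP, which on the same geometries gives +5.5 kcal/mol.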